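Which bonds must be made and broken in `C[C:6](O)=[O:7].N[CH:4]=[CH2:9]>>C[C@:6]1(O)[O:7][C@H:4](N)[CH2:9]1`? C6-C9 and O7-C4 are new, and C4-C9 and C6-O7 each drop to a single bond. A carbon-carbon bond forms, a carbon-oxygen bond forms, a carbon-carbon double bond becomes a single bond and a carbon-oxygen double bond becomes a single bond: this pattern the step shares with the other members of its class, steps that start from two molecules, all from a public data set, all recomputed alike. Of a structure only the changing bonds, and which of them have an atom in common, decide on membership; 10 non-hydrogen atoms is the largest member's size. What are the two molecules? `C[C:6](=[O:7])O` is acetic acid: C6 is its carboxyl carbon, carrying a methyl group and a hydroxyl group, and O7 is its carbonyl oxygen. `[CH2:9]=[CH:4]N` is vinylamine: C4 carries the amino group and one hydrogen, and C9 is the methylene end of the double bond. Which atoms make up the ring at the saddle point? You take C6, O7, C4 and C9, the reacting atoms, and there they form a ring of four atoms. What is new in the product? You now have a four-membered ring of three carbons and one oxygen, an oxetane, with O7 as its oxygen. C6 bears the methyl and hydroxyl groups beside its two ring bonds, C4 bears the amino group and one hydrogen, and C9 is a ring methylene between them. Both C6 and C4 are stereocentres as drawn. Electronic energies in the gas phase, barriers from the separated molecules; both levels on geometries from B3LYP-D3(BJ)/def2-SVP. This step's barrier is 40.7 kcal/mol at B3LYP-D3(BJ)/def2-SVP and 38.9 kcal/mol at ωB97M-V/def2-TZVP: it moves by -1.8 kcal/mol. Among the 193 steps of its class computed alike the median move is +1.0 kcal/mol; between -0.5 kcal/mol and +3.1 kcal/mol lie eight of ten: this step lies under the lower end of that span. The class moves by +1.0 kcal/mol in the median, by less than its allowance; on a single step the median may help or not; the barrier at ωB97M-V/def2-TZVP of a next step computed alike is estimated by its barrier at B3LYP-D3(BJ)/def2-SVP with the class's median added, give or take 2.1 kcal/mol: of the steps counted, eight of ten or more bear that out. This step's own barriers, 40.7 kcal/mol at B3LYP-D3(BJ)/def2-SVP and 38.9 kcal/mol at ωB97M-V/def2-TZVP, differ by 1.8 kcal/mol; adding the median gives 41.7 kcal/mol and leaves 2.8 kcal/mol: outside the allowance; here the barrier at B3LYP-D3(BJ)/def2-SVP taken as it is lies nearer than the sum. This step belongs to the 193 steps counted.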